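`COC(=O)[N-:8][N+:6](C)=[CH2:5].C[C:1]#[CH:9]>>COC(=O)[N:8]1[N:6](C)[CH2:5][CH:9]=[C:1]1C`

`COC(=O)[N-:8][N+:6](C)=[CH2:5].OC[C:1]#[CH:9]>>COC(=O)[N:8]1[N:6](C)[CH2:5][CH:9]=[C:1]1CO`

Read from left to right, both reactions drawn here are of one class: each is a 1,3-dipolar cycloaddition of an azomethine imine to an alkyne.

What stays the same in the methyl member and the hydroxymethyl member is the azomethine imine, a chain of three atoms: C5, N6 and N8. C5 is a methylene end, doubly bonded to N6, which carries a methyl group and the positive charge. N8 carries the negative charge and a methyl carbamate group, with the carbonyl carbon bonded straight to N8. The partner in each case is a terminal alkyne, with C9 as the end that bears hydrogen and C1 as the end that bears the substituent. In both reactions two bonds form: C5-C9 joins the methylene end to the hydrogen-bearing alkyne carbon, and N8-C1 joins the carbamate nitrogen to the substituted alkyne carbon. No bond breaks. C5-N6 drops to a single bond, and C9-C1 drops to a double bond. The one change between the members is the group on C1, an atom that gains a bond: a methyl group in the methyl member, a hydroxymethyl group in the hydroxymethyl member. The hydroxyl oxygen stands on the carbon attached to C1, and that carbon forms no new bond. Each product is a neutral five-membered ring of N8, N6, C5, C9 and C1, with a double bond between C9 and C1 and the varied group still on C1.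

The numbers compared are electronic energies in the gas phase; the geometries come from B3LYP-D3(BJ)/def2-SVP for both levels; which barrier is the lower is said only for gaps over 1.0 kcal/mol; the two barriers have the same kind of zero: the separated molecules.

At M06-2X/def2-TZVP the barrier is 8.2 kcal/mol for the methyl member and 3.5 kcal/mol for the hydroxymethyl member; the gap is 4.7 kcal/mol, and the lower barrier is the hydroxymethyl member's.

At ωB97M-V/def2-TZVP one finds a barrier of 7.0 kcal/mol for the methyl member and of 2.1 kcal/mol for the hydroxymethyl member; the hydroxymethyl member's is the lower by 4.9 kcal/mol.

Going from M06-2X/def2-TZVP to ωB97M-V/def2-TZVP, the barrier of the methyl member moves by -1.2 kcal/mol, that of the hydroxymethyl member by -1.4 kcal/mol: the gap (the hydroxymethyl member's barrier less the methyl member's) goes from -4.7 kcal/mol to -4.9 kcal/mol and so moves by 0.2 kcal/mol.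

Over 158 counted pairs, made of 167 reactions of this class, the sizes of the moves have these medians: 1.0 kcal/mol for a barrier, 0.2 kcal/mol for a gap; for eight of ten gaps the move is 0.3 kcal/mol or less; among the 119 pairs with a called gap at M06-2X/def2-TZVP the order is the same at ωB97M-V/def2-TZVP for 119, the other way round for none and too close to call for none; this pair is one of those counted.

As for a further pair of this class, the gap at ωB97M-V/def2-TZVP is usually found within 0.3 kcal/mol of the gap at M06-2X/def2-TZVP; the barriers themselves move at least twice as far: 1.0 kcal/mol in the median against 0.2 kcal/mol; these numbers leave aside how near either level comes to the truth.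

Here the gap moves by 0.2 kcal/mol, which is within the allowance of 0.3 kcal/mol; the pair's order holds: the hydroxymethyl member has the lower barrier at M06-2X/def2-TZVP and at ωB97M-V/def2-TZVP.

How often such an estimate holds was counted on some computed cases of the class; for further cases it may hold less often.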